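`[CH2:1]=[O+:6][O-:5].C1CC([CH:7]=[CH2:2])C1`

A cyclobutyl group sits on C7 of the alkene `C1CC([CH:7]=[CH2:2])C1`, next to the methylene end C2, while the carbonyl oxide `[CH2:1]=[O+:6][O-:5]` carries two hydrogens on C1, with the middle oxygen O6 bearing the positive formal charge and the terminal oxygen O5 the negative one. The product drawn from these two molecules is `C1CC([C@@H:7]2[O:5][O:6][CH2:1][CH2:2]2)C1`. The step drawn here, read from left to right, is a 1,3-dipolar cycloaddition of a carbonyl oxide to an alkene. A saturated five-membered ring holding two adjacent oxygens stands on the product side, with the cyclobutyl group as its one substituent. C1-C2 is a new bond, joining the carbon of the carbonyl oxide to the methylene end of the alkene. O5-C7 is a new bond, joining the terminal oxygen to the substituted alkene carbon. C1-O6 drops to a single bond, and C2-C7 drops to a single bond. The two formal charges are gone on the product side. C7 now bears one hydrogen, the cyclobutyl group, O5 and C2, and it is drawn as a stereocentre. Only the level of the energy changes: the geometries are those of B3LYP-D3(BJ)/def2-SVP; a reaction energy is the difference between the separate, relaxed molecules of the two sides; the comparison is of electronic energies in the gas phase. At B3LYP/def2-SVP this step's reaction energy is -65.5 kcal/mol; at B3LYP-D3(BJ)/def2-SVP it is -70.1 kcal/mol: a shift of -4.6 kcal/mol. In this class, with 241 steps counted, the median shift is -5.2 kcal/mol and eight of ten fall between -6.5 kcal/mol and -4.5 kcal/mol; among those counted, this step lies inside that span. Given a further step of the class, take 5.2 kcal/mol off its reaction energy at B3LYP/def2-SVP to estimate the one at B3LYP-D3(BJ)/def2-SVP, allowing 1.3 kcal/mol, that span's farthest reach from its median; that margin is on the change of level alone. Applied to this step, the rule turns -65.5 kcal/mol into -70.7 kcal/mol (less 5.2 kcal/mol), against -70.1 kcal/mol at B3LYP-D3(BJ)/def2-SVP; the difference, 0.6 kcal/mol, is inside the margin.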